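`c1cc([C:9]2=[CH:2][C@H:5]3[CH:8]=[CH:6][C@@H:3]2[CH2:1][CH2:4]3)ccn1`

Look at the bicyclic skeleton as drawn. A pyridine ring, joined through the carbon opposite its nitrogen, stands on C9. C9 carries a double bond to C2 and is also bonded to the bridgehead C3. The other bridgehead, C5, is bonded to C2 and to C8, and C8 carries a double bond to C6, which is bonded to C3. The third bridge is made of C1 and C4, two methylene carbons linking C3 to C5. Here is the step: `c1cc([C:9]2=[CH:2][C@H:5]3[CH:8]=[CH:6][C@@H:3]2[CH2:1][CH2:4]3)ccn1>>c1cc(-[c:9]2[cH:3][cH:6][cH:8][cH:5][cH:2]2)ccn1.[CH2:1]=[CH2:4]`. Which bonds must go? Two bonds break, C3-C1 and C5-C4. C4-C1 rises to a double bond, and that pair of carbons leaves as ethene. The six atoms C3, C9, C2, C5, C8 and C6 remain as a benzene ring carrying the pyridine ring. As drawn, from left to right, this step is a retro-Diels-Alder loss of an alkene from a bicyclooctadiene to an arene.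

Where do the geometries come from? The saddle point and the minima on both sides were optimised at B3LYP-D3(BJ)/def2-SVP, and every other level here is a single point on those geometries. The level is B3LYP-D3(BJ)/def2-SVP in the gas phase, the energies are given in electronic energy and a barrier is counted from the reactant at its lowest located minimum, unless something else is named. Two questions are open for you. How high is the barrier? And how far does that number differ from level to level?

Take the shifts one at a time, with the geometries left alone. Start with the first single point: going from B3LYP-D3(BJ)/def2-SVP to B3LYP/6-31G(d)//B3LYP-D3(BJ)/def2-SVP, in electronic energy in the gas phase, moves the barrier, counted from the reactant at its lowest located minimum, by 1.0 kcal/mol: the two values count as about the same. Then take the dispersion term by itself: at B3LYP-D3(BJ)/def2-SVP, in electronic energy, the D3(BJ) dispersion term lowers the barrier, counted from the reactant at its lowest located minimum, by 1.1 kcal/mol. Now a different basis set, with the dispersion term kept: going from B3LYP-D3(BJ)/def2-SVP to B3LYP-D3(BJ)/def2-TZVP//B3LYP-D3(BJ)/def2-SVP, in electronic energy in the gas phase, lowers the barrier, counted from the reactant at its lowest located minimum, by 2.7 kcal/mol. And now a different functional on that basis set: going from B3LYP-D3(BJ)/def2-SVP to ωB97M-V/def2-TZVP//B3LYP-D3(BJ)/def2-SVP, in electronic energy in the gas phase, raises the barrier, counted from the reactant at its lowest located minimum, by 6.2 kcal/mol.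

So what are the barriers themselves? With the saddle point and the minima on both sides kept as optimised at B3LYP-D3(BJ)/def2-SVP, the barrier in electronic energy above the reactant at its lowest located minimum in the gas phase comes to 29.6 kcal/mol at B3LYP-D3(BJ)/def2-SVP, 30.6 kcal/mol at B3LYP/6-31G(d), 30.7 kcal/mol at B3LYP/def2-SVP, 26.9 kcal/mol at B3LYP-D3(BJ)/def2-TZVP and 35.8 kcal/mol at ωB97M-V/def2-TZVP.

What about the energy between the two sides of the step? Begin at the level of the geometries, where the calculation arrives at a reaction energy that comes to -1.6 kcal/mol in electronic energy between the separate, relaxed molecules of the two sides at B3LYP-D3(BJ)/def2-SVP in the gas phase. Keep the order you used for the barriers, and next comes a reaction energy that comes to -8.7 kcal/mol in electronic energy between the separate, relaxed molecules of the two sides at B3LYP/6-31G(d)//B3LYP-D3(BJ)/def2-SVP in the gas phase. After that you have a reaction energy that comes to -8.9 kcal/mol in electronic energy between the separate, relaxed molecules of the two sides at B3LYP/def2-SVP//B3LYP-D3(BJ)/def2-SVP in the gas phase. Then stands a reaction energy that comes to -7.8 kcal/mol in electronic energy between the separate, relaxed molecules of the two sides at B3LYP-D3(BJ)/def2-TZVP//B3LYP-D3(BJ)/def2-SVP in the gas phase. The final single point brings a reaction energy that comes to 1.7 kcal/mol in electronic energy between the separate, relaxed molecules of the two sides at ωB97M-V/def2-TZVP//B3LYP-D3(BJ)/def2-SVP in the gas phase.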